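How high is the barrier for the step `CO[C@H:6]1[C:4](=O)[CH:2]=[C:7]1c1cccc(C#N)c1>>CO/[CH:6]=[C:7](/c1cccc(C#N)c1)[CH:2]=[C:4]=O`, and how far does that number differ from level to level?

Begin with the bonds, read off the labels. C4-C6 breaks, and no new bond forms between separate atoms. C4-C2 rises to a double bond, C7-C6 rises to a double bond, and C2-C7 drops to a single bond. Now look at what these changes do to the drawn structure. The reactant has a four-membered ring of C2, C4, C6 and C7. C4 carries the carbonyl oxygen, C6 the methoxy group, and C7 the aryl ring with its cyano group. In the product the ring is gone, and an open chain runs from C6 by way of C7 and C2 to C4, which keeps its oxygen.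

As drawn, from left to right, this step is an electrocyclic ring opening of a cyclobutenone to a vinylketene.

The saddle point and the minima on both sides were optimised at B3LYP-D3(BJ)/def2-SVP. Every other level here is a single point on those geometries. Two questions stand open. How high is the barrier at the geometry's own level? And what do the other levels give on the same structures?

Barriers are counted from the reactant at its lowest located minimum; unless something else is named they are given in electronic energy, in the gas phase, at B3LYP-D3(BJ)/def2-SVP. For the starting reference, the calculation gives a 32.9 kcal/mol barrier in electronic energy above the reactant at its lowest located minimum at B3LYP-D3(BJ)/def2-SVP in the gas phase. Now the other levels, one after another. The next single point yields a 33.5 kcal/mol barrier in electronic energy above the reactant at its lowest located minimum at B3LYP/6-31G(d)//B3LYP-D3(BJ)/def2-SVP in the gas phase. Then comes a pair of levels that share a name and differ in basis set. One of the pair gives a 35.5 kcal/mol barrier in electronic energy above the reactant at its lowest located minimum at PBE0-D3(BJ)/def2-SVP//B3LYP-D3(BJ)/def2-SVP in the gas phase. The other gives a 34.2 kcal/mol barrier in electronic energy above the reactant at its lowest located minimum at PBE0-D3(BJ)/def2-TZVP//B3LYP-D3(BJ)/def2-SVP in the gas phase. The remaining level gives a 38.6 kcal/mol barrier in electronic energy above the reactant at its lowest located minimum at ωB97X-D/def2-SVP//B3LYP-D3(BJ)/def2-SVP in the gas phase.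

What about the two ends of the step? Set the open chain against the closed ring, and the calculation puts the step at a -5.2 kcal/mol reaction energy in electronic energy between the separate, relaxed molecules of the two sides at B3LYP-D3(BJ)/def2-SVP in the gas phase. The single points, in the same order, begin with a -3.3 kcal/mol reaction energy in electronic energy between the separate, relaxed molecules of the two sides at B3LYP/6-31G(d)//B3LYP-D3(BJ)/def2-SVP in the gas phase. The pair of levels brings a -1.1 kcal/mol reaction energy in electronic energy between the separate, relaxed molecules of the two sides at PBE0-D3(BJ)/def2-SVP//B3LYP-D3(BJ)/def2-SVP in the gas phase and a -2.0 kcal/mol reaction energy in electronic energy between the separate, relaxed molecules of the two sides at PBE0-D3(BJ)/def2-TZVP//B3LYP-D3(BJ)/def2-SVP in the gas phase. The remaining level brings a -0.9 kcal/mol reaction energy in electronic energy between the separate, relaxed molecules of the two sides at ωB97X-D/def2-SVP//B3LYP-D3(BJ)/def2-SVP in the gas phase.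

How far, then, does each barrier stand from the one at the geometry's own level? Take the levels in the same order once more. Set against B3LYP-D3(BJ)/def2-SVP, B3LYP/6-31G(d)//B3LYP-D3(BJ)/def2-SVP moves the barrier, counted from the reactant at its lowest located minimum, by 0.6 kcal/mol, which counts as about the same, both in electronic energy in the gas phase. Turning to the pair, set against B3LYP-D3(BJ)/def2-SVP, PBE0-D3(BJ)/def2-SVP//B3LYP-D3(BJ)/def2-SVP raises the barrier, counted from the reactant at its lowest located minimum, by 2.6 kcal/mol, both in electronic energy in the gas phase. For its second member, set against B3LYP-D3(BJ)/def2-SVP, PBE0-D3(BJ)/def2-TZVP//B3LYP-D3(BJ)/def2-SVP raises the barrier, counted from the reactant at its lowest located minimum, by 1.3 kcal/mol, both in electronic energy in the gas phase. And for the remaining level, set against B3LYP-D3(BJ)/def2-SVP, ωB97X-D/def2-SVP//B3LYP-D3(BJ)/def2-SVP raises the barrier, counted from the reactant at its lowest located minimum, by 5.7 kcal/mol, both in electronic energy in the gas phase.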